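The reaction as drawn is `C/[N+:8]([CH2-:4])=[CH:9]/C#N.N#C[C:5]#[CH:3]>>C[N:8]1[CH2:4][C:5](C#N)=[CH:3][C@H:9]1C#N`, and the groups on its reacting atoms can be read straight from it. In the reactant with the charged nitrogen, N8 carries a methyl group and a formal positive charge. C4 is a methylene end bonded to N8, with a formal negative charge. C9 stands on the other side of N8, joined to it by a double bond, and bears one hydrogen and a cyano group. Of the two carbon ends of this chain, then, C9 alone bears a cyano group, while C4 bears two hydrogens.

The other reactant is a short unbranched chain: a cyano group on C5, a triple bond from C5 to C3, and one hydrogen on C3. Its two reacting carbons differ in the same way, C5 bearing the cyano group and C3 the hydrogen. Two pairings of ends are therefore open, and the product as drawn shows the one taken here: C9 is bonded to C3, and C4 to C5. The drawn product holds a five-membered ring of N8, C4, C5, C3 and C9. In that ring the two cyano groups stand on C5 and C9, with C3 between them, and the methyl group remains on N8. C3-C5 drops to a double bond, the only multiple bond left in the ring. The drawn product has no formal charges: N8 has three single bonds, and C4 is a ring methylene group between N8 and C5. C4-N8 is drawn as a single bond on both sides of the arrow. C9, with a hydrogen, a cyano group, N8 and C3 around it, is a stereocentre, and the product is drawn as one configuration at it.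

Between these structures lies one saddle point, and the next question is the height of the barrier. Each number in a solvent rests on single points at the gas-phase geometries, in electronic energy at B3LYP-D3(BJ)/def2-SVP, and is set against the gas phase; the barrier is counted from the complex of the two partners; up to 0.5 kcal/mol counts as about the same. For this step the calculation finds a barrier of 5.6 kcal/mol in the gas phase. In acetonitrile the conductor-like model lowers the barrier by 4.0 kcal/mol and SMD lowers it by 4.1 kcal/mol. In toluene the conductor-like model lowers the barrier by 2.0 kcal/mol and SMD lowers it by 1.7 kcal/mol. Acetonitrile leaves the barrier 2.0 kcal/mol below where toluene leaves it, both in the conductor-like model. By charge is meant the IAO charge. The labelled atoms are, as drawn, the methylene carbon C4, the nitrogen N8, the cyano-bearing carbon C9 and the alkyne carbons C3 and C5; C9-C3 and C4-C5 form at them, and C3-C5 drops to a double bond. Signs aside, the labelled atoms bear about as much charge at the transition state as at the reactant end of the path. In every 100 steps computed alike whose labelled atoms bear about as much charge, signs aside, at the transition state, acetonitrile in the conductor-like model lowers the barrier in 54, raises it in 13 and leaves it about the same in 33: this step belongs to the 54 with the lower barrier; in SMD acetonitrile lowers this step's barrier.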